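`O=[C:9]1[CH:5]=[C:6](c2ccccc2)[C@@H:3]1C(F)(F)F>>O=[C:9]=[CH:5]/[C:6](c1ccccc1)=[CH:3]\C(F)(F)F`

`CC(=O)O[C@@H:3]1[C:9](=O)[CH:5]=[C:6]1c1ccccc1>>CC(=O)O/[CH:3]=[C:6](/c1ccccc1)[CH:5]=[C:9]=O`

Read from left to right, both reactions drawn here are of one class: each is an electrocyclic ring opening of a cyclobutenone to a vinylketene.

The single change between the two structures is the group on C3: a trifluoromethyl group in the trifluoromethyl member, and in the acetoxy member an acetoxy group, bound to C3 through its ester oxygen. Each reactant is a cyclobutenone, with a four-membered ring of C9, C5, C6 and C3. In both, C9 is the ketone carbon, C5 carries one hydrogen, and C6 bears a phenyl group and is joined to C5 by the ring double bond. C3, the remaining ring atom, is bonded to C9 and C6 and carries one hydrogen besides the varied group.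

In both reactions one bond breaks, C9-C3, and the ring opens; no bond forms between atoms that were previously apart. C9-C5 rises to a double bond, C6-C3 rises to a double bond, and C5-C6 drops to a single bond. The varied group sits directly on C3, an atom that loses its bond to C9 and gains double-bond character toward C6. The phenyl group stands on the neighbouring atom C6.

The products are vinylketenes. In each, C9 is the central carbon of the ketene unit, double-bonded to oxygen and to C5. C5 is bonded to C6, which keeps the phenyl group, and C3 keeps its hydrogen and the varied group.

No lower barrier is named where the two lie within 1.0 kcal/mol; the geometries come from B3LYP-D3(BJ)/def2-SVP for both levels; every barrier below is an electronic energy in the gas phase; the zero of both barriers is the reactant at its lowest located minimum.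

At B3LYP-D3(BJ)/def2-SVP the barrier is 25.3 kcal/mol for the trifluoromethyl member and 33.8 kcal/mol for the acetoxy member: the two lie 8.5 kcal/mol apart, and the trifluoromethyl member has the lower barrier.

The trifluoromethyl member comes to a barrier of 27.1 kcal/mol at ωB97M-V/def2-TZVP, the acetoxy member to one of 37.0 kcal/mol; the gap is 9.9 kcal/mol, and the lower barrier is the trifluoromethyl member's.

Going from B3LYP-D3(BJ)/def2-SVP to ωB97M-V/def2-TZVP, the barrier of the trifluoromethyl member moves by +1.8 kcal/mol, that of the acetoxy member by +3.2 kcal/mol; the acetoxy member's barrier less the trifluoromethyl member's makes a gap of +8.5 kcal/mol before the change and of +9.9 kcal/mol after, a move of 1.4 kcal/mol.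

With 350 pairs of 307 reactions of this class counted, a gap moves by 0.5 kcal/mol in the median where a barrier moves by 3.1 kcal/mol (sizes alone), and by 0.9 kcal/mol or less in eight pairs of ten; counted over the 237 pairs whose gap is called at B3LYP-D3(BJ)/def2-SVP: the same order at ωB97M-V/def2-TZVP in 192, the other order in none, too close to call in 45; this pair is one of those counted.

Where a further pair of the class comes in, the gap at ωB97M-V/def2-TZVP is estimated as the gap at B3LYP-D3(BJ)/def2-SVP, plus or minus 0.9 kcal/mol in eight cases of ten; a barrier by itself moves by 3.1 kcal/mol in the median, at least twice as far as a gap (0.5 kcal/mol); none of these numbers says how accurate either level is.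

For this pair the gap's move is 1.4 kcal/mol: beyond the 0.9 kcal/mol of eight in ten; the order of the two holds, with the trifluoromethyl member the lower at B3LYP-D3(BJ)/def2-SVP as at ωB97M-V/def2-TZVP.

How often such an estimate holds was counted on some computed cases of the class; for further cases it may hold less often.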